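`Fc1ccc([C:1]#[N+:4][O-:9])cc1.c1csc([C:7]#[CH:3])c1>>Fc1ccc(-[c:1]2[n:4][o:9][c:7](-c3cccs3)[cH:3]2)cc1`

`Fc1ccc([C:1]#[N+:4][O-:9])cc1.FC(F)(F)[C:7]#[CH:3]>>Fc1ccc(-[c:1]2[n:4][o:9][c:7](C(F)(F)F)[cH:3]2)cc1`

Read from left to right, both reactions drawn here are of one class: each is a 1,3-dipolar cycloaddition of a nitrile oxide to an alkyne.

The 2-thienyl member and the trifluoromethyl member share one nitrile oxide: a benzene ring with a fluorine atom para to C1, where C1 is triply bonded to N4, and N4 is singly bonded to O9. N4 carries a formal positive charge and O9 a formal negative charge, so that C1, N4 and O9 make up the three-atom unit of the dipole. The other partner in each reaction is a terminal alkyne, in which C3 bears a hydrogen atom and is triply bonded to C7. Two bonds form in each reaction, C1-C3 and O9-C7, and no bond breaks as drawn. C1-N4 and C3-C7, drawn as triple bonds in the reactants, become bonds of a new ring. N4-O9 also stands in that ring. The one group that is changed sits on C7, an atom that gains a bond. In the 2-thienyl member it is a thiophene ring, joined to C7 through the carbon next to sulfur. In the trifluoromethyl member it is a carbon bearing three fluorine atoms. Each product is an isoxazole, a ring of five atoms running C1, N4, O9, C7, C3, with the fluorophenyl ring on C1 and a hydrogen atom on C3.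

The numbers compared are electronic energies at B3LYP-D3(BJ)/def2-SVP; one set of geometries, from the gas phase, serves both media; the zero of both barriers is the separated molecules; gaps of 1.0 kcal/mol or less are left uncalled. For the 2-thienyl member the barrier in the gas phase is 10.4 kcal/mol, for the trifluoromethyl member it is 9.0 kcal/mol; the gap is 1.4 kcal/mol, and the lower barrier is the trifluoromethyl member's. The 2-thienyl member's barrier stands at 11.7 kcal/mol and the trifluoromethyl member's at 9.6 kcal/mol in a conductor-like polarizable continuum model of acetonitrile, a gap of 2.1 kcal/mol with the trifluoromethyl member as the lower. Set against the gas phase, the conductor-like model of acetonitrile moves the 2-thienyl member's barrier by +1.3 kcal/mol and the trifluoromethyl member's by +0.6 kcal/mol; the gap, the trifluoromethyl member's barrier less the 2-thienyl member's, goes from -1.4 kcal/mol to -2.1 kcal/mol: a move of 0.7 kcal/mol. Over 342 counted pairs, made of 234 reactions of this class, barriers move by 2.0 kcal/mol in the median, gaps by 0.3 kcal/mol, each taken without its sign; in eight of ten pairs the gap moves by 0.9 kcal/mol at most; 180 of the pairs have a gap that is called in the gas phase: in the conductor-like model of acetonitrile the order is kept in 152 of these, turned round in none and too close to call in 28; this pair is one of those counted. With a further pair of the class in view, the gap in the conductor-like model of acetonitrile is usually found within 0.9 kcal/mol of the gap in the gas phase; a single barrier is another matter: its median move, 2.0 kcal/mol, is at least twice the gap's, 0.3 kcal/mol; none of these numbers says how accurate the continuum model is. This pair's gap moves by 0.7 kcal/mol, within the allowance of 0.9 kcal/mol; and the order stands: the lower barrier is the trifluoromethyl member's in the gas phase and in the conductor-like model of acetonitrile.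

How often such an estimate holds was counted on some computed cases of the class; for further cases it may hold less often.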